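Four paths start from one pair of molecules: how far apart do their barriers lie when `C=CC(=C)Cl` adds to `C=C(Br)C(=O)OC`?

Begin with the labelled structures, as you would at the board. In `Cl[C:5]([CH:1]=[CH2:3])=[CH2:2]` the chlorine sits on C5, C2 is the methylene end next to it, and C3 is the other methylene end, joined to C5 through C1. In `COC(=O)[C:8](Br)=[CH2:9]` C8 carries the bromine and the ester group, and C9 is the methylene end.

How can the ends meet? Each diene end has to find an alkene end, and you can pair them in two ways. In the meta pairing, C3-C9 and C2-C8 form. In the para pairing, C3-C8 and C2-C9 form. Either way, C1-C5 rises to a double bond. On the diene side, C3-C1 drops to a single bond, and C5-C2 drops to a single bond. On the alkene side, C8-C9 drops to a single bond.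

Written out, the exo meta path runs `Cl[C:5]([CH:1]=[CH2:3])=[CH2:2].COC(=O)[C:8](Br)=[CH2:9]>>COC(=O)[C@:8]1(Br)[CH2:2][C:5](Cl)=[CH:1][CH2:3][CH2:9]1`, and the endo para path runs `Cl[C:5]([CH:1]=[CH2:3])=[CH2:2].COC(=O)[C:8](Br)=[CH2:9]>>COC(=O)[C@:8]1(Br)[CH2:3][CH:1]=[C:5](Cl)[CH2:2][CH2:9]1`. Both products hold a six-membered ring. Each pairing comes in two forms, endo and exo, with the same bonds changing in both. That gives you four paths to follow: exo meta, endo para, endo meta and exo para. At all four transition states the reacting atoms form a ring of six atoms, and the diene is s-cis.

What do you want to find out? Which new bond has come further at each transition state, how high each barrier stands, and whether the calculation can separate the paths at all.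

To follow the bonds, note that bond orders are Wiberg bond orders in the IAO basis and charges are IAO charges, at B3LYP-D3(BJ)/def2-SVP. For the energies, unless something else is named, an energy here is an electronic energy at ωB97M-V/def2-TZVP on geometries from B3LYP-D3(BJ)/def2-SVP in the gas phase, and a barrier is counted from the separated molecules.

Take the exo meta path. How far have its new bonds come at the transition state? C3-C9 has made 45% of its change in bond order at the transition state of the exo meta path, and C2-C8 has made 25% of its change in bond order. This path has a barrier on the exo meta path of 18.1 kcal/mol in electronic energy above the separated molecules at ωB97M-V/def2-TZVP//B3LYP-D3(BJ)/def2-SVP in the gas phase.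

Now swap the pairing and take the endo para path. C3-C8 has made 19% of its change in bond order at the transition state of the endo para path, and C2-C9 has made 49% of its change in bond order. The calculation gives this path a barrier on the endo para path of 16.3 kcal/mol in electronic energy above the separated molecules at ωB97M-V/def2-TZVP//B3LYP-D3(BJ)/def2-SVP in the gas phase.

Go back to the meta pairing, this time in its endo form. C3-C9 has made 46% of its change in bond order at the transition state of the endo meta path, and C2-C8 has made 24% of its change in bond order. Here you meet a barrier on the endo meta path of 17.0 kcal/mol in electronic energy above the separated molecules at ωB97M-V/def2-TZVP//B3LYP-D3(BJ)/def2-SVP in the gas phase.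

The fourth path is exo para. C3-C8 has made 20% of its change in bond order at the transition state of the exo para path, and C2-C9 has made 48% of its change in bond order. For this path you find a barrier on the exo para path of 17.2 kcal/mol in electronic energy above the separated molecules at ωB97M-V/def2-TZVP//B3LYP-D3(BJ)/def2-SVP in the gas phase.

Can the calculation separate the paths, then? Set the two endo paths side by side: the barrier in electronic energy above the separated molecules at ωB97M-V/def2-TZVP//B3LYP-D3(BJ)/def2-SVP in the gas phase of the endo meta path and that of the endo para path lie 0.7 kcal/mol apart, which counts as about the same. The endo para path and the endo meta path lie too close to name a winner. Across all four paths the calculation spans a range of 1.8 kcal/mol between the lowest and the highest value of the barrier in electronic energy above the separated molecules at ωB97M-V/def2-TZVP//B3LYP-D3(BJ)/def2-SVP in the gas phase in the series.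

Now look at the remaining pairs. Within the meta pairing, the barrier in electronic energy above the separated molecules at ωB97M-V/def2-TZVP//B3LYP-D3(BJ)/def2-SVP in the gas phase on the exo meta path, 18.1 kcal/mol, is higher than that on the endo meta path, 17.0 kcal/mol. Within the para pairing, the barrier in electronic energy above the separated molecules at ωB97M-V/def2-TZVP//B3LYP-D3(BJ)/def2-SVP in the gas phase of the exo para path and that of the endo para path lie 0.9 kcal/mol apart, which counts as about the same. Between the two paths that differ in both name and pairing, going from the endo para path to the exo meta path raises the barrier in electronic energy above the separated molecules at ωB97M-V/def2-TZVP//B3LYP-D3(BJ)/def2-SVP in the gas phase by 1.8 kcal/mol, from 16.3 kcal/mol to 18.1 kcal/mol. Across the two pairings, the barrier in electronic energy above the separated molecules at ωB97M-V/def2-TZVP//B3LYP-D3(BJ)/def2-SVP in the gas phase on the endo meta path, 17.0 kcal/mol, and that on the exo para path, 17.2 kcal/mol, are about the same.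

What sets the transition states apart? Ask first about the bonds within each path. For the meta pairing, C3-C9 is further along than C2-C8 at the transition state of the exo meta path, and at the transition state of the endo meta path, C3-C9 is further along than C2-C8. For the para pairing, C2-C9 is further along than C3-C8 at the transition state of the endo para path, and at the transition state of the exo para path, C2-C9 is further along than C3-C8.

What do the two alkene carbons carry at that point? The endo para path shows -0.14 e on C8 at the transition state of the endo para path and -0.23 e on C9. The exo meta path shows -0.12 e on C8 at the transition state of the exo meta path and -0.25 e on C9.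

And where along the path do these structures stand? The transition state is early in all four paths.

Finally, compare the two sides of each reaction: in rising order of the reaction energy in electronic energy between the separate, relaxed molecules of the two sides at ωB97M-V/def2-TZVP//B3LYP-D3(BJ)/def2-SVP in the gas phase: the endo para path, -51.5 kcal/mol, and the endo meta path, -51.2 kcal/mol, and the exo meta path, -51.2 kcal/mol, and the exo para path, -51.0 kcal/mol, about the same.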